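The question: which bonds change in `c1coc(/[CH:9]=[CH:3]/[CH:2]=[CH2:7])c1.CC(=O)/[CH:4]=[CH:6]/Cl>>CC(=O)[C@H:4]1[C@H:9](c2ccco2)[CH:3]=[CH:2][CH2:7][C@@H:6]1Cl`, in what sequence, and how high is the barrier?

C9, one end of the four-carbon chain, carries a furan ring, and the other end, C7, is an unsubstituted methylene end. On the second molecule, C4 carries the acetyl group and C6 carries a chlorine atom, and each of these two carbons also bears one hydrogen. Partner A is `[CH2:7]=[CH:2]/[CH:3]=[CH:9]/c1ccco1`, which bears C2, C3, C7 and C9, and partner B is `CC(=O)/[CH:4]=[CH:6]/Cl`, which bears C4 and C6. As drawn, from left to right, this step is a Diels-Alder reaction.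

The product is `CC(=O)[C@@H:4]1[C@@H:6](Cl)[CH2:7][CH:2]=[CH:3][C@H:9]1c1ccco1`, with a ring of six carbons: C4, C9, C3, C2, C7 and C6. Two bonds form, C7-C6 and C9-C4. C2-C3 rises to a double bond, while C7-C2, C3-C9 and C6-C4 each drop to a single bond. The unsubstituted C7 meets the chlorine-bearing C6, and C9, with its furan ring, meets the acetyl-bearing C4. Do the two new bonds grow at one pace? Which partner gives electrons?

At the transition state the reacting atoms form a ring of six atoms, exo with acetyl as the reference group. How long are the forming bonds there? The optimised structure has 2.00 Å for C7-C6 and 2.70 Å for C9-C4 at the transition state. The saddle point carries a single imaginary frequency of 526i cm-1, and C7-C6 makes up 94% of the stretching of the two forming bonds in the imaginary mode.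

Which of the two new bonds has come further? Bond orders are Wiberg bond orders in the IAO basis and charges are IAO charges, at B3LYP-D3(BJ)/def2-SVP. The bond order of C7-C6 at the transition state, 0.49, is larger than that of C9-C4, 0.18. As a share of the whole change, C7-C6 stands at 49% of its change in bond order at the transition state, and C9-C4 stands at 19% of its change in bond order. Along the path C9-C4 lags behind C7-C6, and the path runs in one stage.

How far have the drawn bonds of the two partners moved? Within partner A the structure carries a C2-C3 bond order of 1.40 at the transition state, a C7-C2 bond order of 1.39 and a C3-C9 bond order of 1.47. Within partner B it has a C6-C4 bond order of 1.39.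

Which way do the electrons go? The gap from the HOMO of partner A to the LUMO of partner B at B3LYP-D3(BJ)/def2-SVP, 3.6 eV, is smaller than the gap from the HOMO of partner B to the LUMO of partner A at B3LYP-D3(BJ)/def2-SVP, 5.5 eV. In the calculated structure, partner A has given up 0.18 e of charge at the transition state, and partner B has taken up 0.18 e of charge at the transition state.

Where between reactant and product does this point lie? The two forming bonds have made 34% of their change in bond order on average at the transition state, and the saddle point is early.

How high is the barrier, and where does the step end? The setting, unless another is named: electronic energy, ωB97M-V/def2-TZVP//B3LYP-D3(BJ)/def2-SVP, the gas phase, with a barrier measured from the separated molecules. The calculation gives a barrier of 16.5 kcal/mol above the separated molecules, in electronic energy at ωB97M-V/def2-TZVP//B3LYP-D3(BJ)/def2-SVP in the gas phase. The step closes with a -44.9 kcal/mol reaction energy between the separate, relaxed molecules of the two sides, in electronic energy at ωB97M-V/def2-TZVP//B3LYP-D3(BJ)/def2-SVP in the gas phase.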